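`C=[C:4]=[C:5](O)[CH:2]=[O:8]`

What happens to the atoms of this open chain when it closes to a ring, and how high is the barrier of that step?

At the saddle point the reacting atoms C4, C5, C2 and O8 form a ring of four atoms, and the step as drawn is `C=[C:4]=[C:5](O)[CH:2]=[O:8]>>C=[C:4]1[O:8][CH:2]=[C:5]1O`. This step is classed by the bonds that change in it: a carbon-oxygen bond forms, a carbon-carbon single bond becomes a double bond, a carbon-carbon double bond becomes a single bond and a carbon-oxygen double bond becomes a single bond; the other members are steps that start from one molecule, taken from a public data set and computed anew, that share this pattern. The class takes in which changing bonds share an atom and leaves out all else in a structure; in size the members go up to 8 non-hydrogen atoms.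

Let us read the reactant along its chain. C4 is the central carbon of an allene, double-bonded on one side to a methylene end and on the other to C5. C5 carries a hydroxyl group and a single bond to C2. C2 is an aldehyde carbon, bearing one hydrogen and a double bond to O8.

The new bond is C4-O8, which forms between the aldehyde oxygen and the central allene carbon. C5-C4 drops to a single bond, C5-C2 rises to a double bond, and C2-O8 drops to a single bond.

The product is a four-membered ring containing oxygen. In it O8 bears two single bonds, to C4 and C2, C4 bears the methylene end outside the ring, and the hydroxyl group stands on a ring double bond.

The two barriers told here count from the minimum at the reactant end of the path; in this class one molecule passes through the saddle point; all at B3LYP-D3(BJ)/def2-SVP in the gas phase, the geometries and harmonic frequencies too. A barrier with zero-point energy is the electronic barrier plus the change in the energy that vibrations retain at absolute zero. This step's barrier is 41.4 kcal/mol in electronic energy and 40.8 kcal/mol with zero-point energy: a correction of -0.6 kcal/mol. -0.9 kcal/mol is the median correction over 108 of the class's steps, and -1.6 kcal/mol to -0.3 kcal/mol holds four in five of them; the step told here lies inside that range. To estimate a further step of this class, take 0.9 kcal/mol off its electronic barrier and expect to be within 0.7 kcal/mol, as for at least four in five counted steps. 41.4 kcal/mol less 0.9 kcal/mol leaves 40.5 kcal/mol; computed: 40.8 kcal/mol; the gap, 0.3 kcal/mol, lies inside the margin.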